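I write the step down and read it: `N#CC[N:4]=[N+:3]=[N-:9].COC(=O)C[C:8]#[CH:1]>>COC(=O)C[c:8]1[n:9][n:3][n:4](CC#N)[cH:1]1`.

I start with the azide, `N#CC[N:4]=[N+:3]=[N-:9]`. N4 is the nitrogen that carries the substituent, a methylene with the cyano group on it. N3 is the middle nitrogen of the chain and carries the formal positive charge. N9 is the terminal nitrogen and carries the formal negative charge.

Now the alkyne, `[CH:1]#[C:8]CC(=O)OC`. C1 is the terminal carbon and carries a hydrogen. C8 is the inner carbon. It carries a methylene, and that methylene carries the methyl ester group. So the two alkyne carbons differ: one bears a hydrogen, the other bears a carbon chain.

Next I read the other side of the arrow. The product, `COC(=O)C[c:8]1[cH:1][n:4](CC#N)[n:3][n:9]1`, has a five-membered ring. Its atoms are C8, N9, N3, N4 and C1. N4 keeps the methylene with the cyano group. C1 keeps its hydrogen. C8 keeps the methylene that leads to the ester group. I count the new bonds. Two form: N4-C1 and N9-C8. N3-N9 and C1-C8 are ring bonds in the product. The formal charges on N3 and N9 are gone there.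

The step drawn here, read from left to right, is a 1,3-dipolar cycloaddition of an azide to an alkyne.

Now I fix the terms for the numbers. Unless something else is named, barriers are counted from the complex of the two partners and given in electronic energy, in the gas phase, at B3LYP-D3(BJ)/def2-SVP. Bond orders are Wiberg bond orders in the IAO basis.

I go along the path from the reactant end. The pairs to watch are N4 with C1 and N9 with C8. The point at 26% of the stretch of the path in which the bonds change has an electronic energy at B3LYP-D3(BJ)/def2-SVP in the gas phase of 23.4 kcal/mol above the complex of the two partners, with 2.25 Å for N4-C1 (bond order 0.23), 2.24 Å for N9-C8 (0.24).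

Where does the transition state lie? 29% of the stretch of the path in which the bonds change lies before the transition state.

How high does the path stand there? The climb comes out as a barrier of 23.6 kcal/mol at B3LYP-D3(BJ)/def2-SVP in the gas phase, in electronic energy, above the complex of the two partners. Next to it stands a barrier of 25.9 kcal/mol at ωB97M-V/def2-TZVP//B3LYP-D3(BJ)/def2-SVP in the gas phase, in electronic energy, above the complex of the two partners.

How far have N4-C1 and N9-C8 come at that transition state? At the transition state the two forming bonds stand, on average, at 21% of their change in bond order; under 40% counts as early and over 60% as late, so it is early; the per cent of the stretch measures something else, the place on the way. Along the path the bonds change in one stage.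

I move on along the path and look at N4-C1 and N9-C8 again. The point at 99% of the stretch of the path in which the bonds change has an electronic energy at B3LYP-D3(BJ)/def2-SVP in the gas phase of 45.5 kcal/mol below the complex of the two partners, with 1.43 Å for N4-C1 (bond order 1.18), 1.40 Å for N9-C8 (1.26).

The path goes on beyond the point at 99% of that stretch: the energy there is still 19.9 kcal/mol above the minimum at the product end of the path. The calculation gives a reaction energy of -65.4 kcal/mol at B3LYP-D3(BJ)/def2-SVP in the gas phase, in electronic energy, between the minima at the two ends of the path.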